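`Cl[C:7]([CH:8]=[CH2:3])=[CH2:2].C/[CH:4]=[CH:9]/[N+](=O)[O-]`

Notes to self, one-group comparison. Bonds to make: C3-C4 forms and C2-C9 forms. In the same step C3-C8 drops to a single bond, C7-C2 drops to a single bond, C4-C9 drops to a single bond, and C8-C7 rises to a double bond. The chlorinated four-carbon partner is `Cl[C:7]([CH:8]=[CH2:3])=[CH2:2]` in both reactions, with the chlorine on C7. The two-carbon partner is `C/[CH:4]=[CH:9]/[N+](=O)[O-]` in the nitro member and `C/[CH:4]=[CH:9]/C#N` in the cyano member. Both carry a methyl group on C4. The products are the six-membered rings `C[C@@H]1CC=C(Cl)C[C@H]1[N+](=O)[O-]` and `C[C@@H]1CC=C(Cl)C[C@H]1C#N`.

What is changed is the group on C9, nitro against cyano. C9 is itself a reacting atom: it takes up the new bond C2-C9 and sits in C4-C9. The reacting atoms form a ring of six at the transition state, and the shape is exo in both members.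

Questions to carry along. What does the swap do to the barrier? How far have C2-C9 and C3-C4 come at each transition state? What charge does C9 carry there? Where does each step end?

Conventions for the energies: barriers are counted from the separated molecules; unless something else is named they are given in electronic energy, in the gas phase, at ωB97M-V/def2-TZVP//B3LYP-D3(BJ)/def2-SVP. For the swap itself, from the nitro member to the cyano member the barrier in electronic energy above the separated molecules at ωB97M-V/def2-TZVP//B3LYP-D3(BJ)/def2-SVP in the gas phase goes up by 3.0 kcal/mol, from 18.0 kcal/mol to 21.0 kcal/mol.

Now the two transition states. Conventions again: bond orders are Wiberg bond orders in the IAO basis and charges are IAO charges, at B3LYP-D3(BJ)/def2-SVP. The group stands on C9. The bond to ask about at the start is C2-C9, then its partner C3-C4, then the charges on their end atoms. On these points the two members are about the same in the share of its change in bond order that C3-C4 has made, the share of its change in bond order that C2-C9 has made, the charge on C3, the charge on C2 and the charge on C4, all at the transition state. As for the position along the path, the transition state is early in both members.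

That leaves C9, the atom holding the varied group. What charge does it carry in each member? In the optimised structures the charge on C9 at the transition state of the cyano member, -0.20 e, is more negative than that at the transition state of the nitro member, -0.12 e.

Next, the end of the step. Both products have the same ring and the same relative arrangement at C4 and C9 as drawn. For the energy between the two sides, the reaction energy in electronic energy between the separate, relaxed molecules of the two sides at ωB97M-V/def2-TZVP//B3LYP-D3(BJ)/def2-SVP in the gas phase for the cyano member, -46.4 kcal/mol, is higher than that for the nitro member, -49.5 kcal/mol.

To finish, the same barriers with the energies taken from the method used for the geometries, for setting beside the pair above: the barrier in electronic energy above the separated molecules at B3LYP-D3(BJ)/def2-SVP in the gas phase for the cyano member, 15.0 kcal/mol, is higher than that for the nitro member, 11.2 kcal/mol.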